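Drawing first: `N#Cc1cccc([C:7]#[N+:6][O-:8])c1.CO[C:1]#[CH:4]>>CO[c:1]1[o:8][n:6][c:7](-c2cccc(C#N)c2)[cH:4]1`. C7 carries a benzene ring with a cyano group meta to it, and C7 has a triple bond to N6. N6 bears O8, with the formal plus charge on N6 and the formal minus charge on O8. In the partner, C1 carries a methoxy group, C4 carries a hydrogen, and a triple bond joins the two. Two bonds form, C7-C4 and O8-C1. In the product, C7 keeps its aryl ring and C1 keeps its methoxy group. C4 keeps its hydrogen too, and the product has a five-membered ring containing oxygen and nitrogen side by side.

The step drawn here, read from left to right, is a 1,3-dipolar cycloaddition of a nitrile oxide to an alkyne.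

Now the forecast, from the structures alone. The forecaster reasoned that the meta cyano group would lower the unoccupied orbital of the dipole. It expected the methoxy group to raise the occupied orbital of the alkyne. The forecaster judged this a well matched pairing. The barrier should then sit somewhat below that of a plain nitrile oxide with a plain alkyne. For the energy of the whole step, the forecaster reasoned that the aromatic product and the weak alkyne pi bond would make the reaction release energy.

What follows is electronic energy at ωB97M-V/def2-TZVP on geometries from B3LYP-D3(BJ)/def2-SVP in the gas phase wherever nothing else is named, with each barrier counted from the separated molecules. The climb to the saddle point comes out as a barrier in electronic energy above the separated molecules at ωB97M-V/def2-TZVP//B3LYP-D3(BJ)/def2-SVP in the gas phase that comes to 13.1 kcal/mol. The blind forecast of 12.0 kcal/mol for the barrier in electronic energy above the separated molecules at ωB97M-V/def2-TZVP//B3LYP-D3(BJ)/def2-SVP in the gas phase lies 1.1 kcal/mol under the calculated value and counts as a hit.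

Next, the same saddle point in other kinds of energy. The first rung is a barrier in electronic energy with zero-point energy above the separated molecules at ωB97M-V/def2-TZVP//B3LYP-D3(BJ)/def2-SVP in the gas phase that comes to 13.3 kcal/mol. Then comes a barrier in enthalpy above the separated molecules at ωB97M-V/def2-TZVP//B3LYP-D3(BJ)/def2-SVP in the gas phase that comes to 13.2 kcal/mol. The free energy of activation is the free energy of the saddle point minus that of the separated molecules, the quantity that enters a rate constant. Its first version here is a barrier in free energy (harmonic, 1 atm) above the separated molecules at ωB97M-V/def2-TZVP//B3LYP-D3(BJ)/def2-SVP in the gas phase that comes to 25.0 kcal/mol. Swapping the treatment of the low modes yields a barrier in free energy (low modes after Grimme, 1 atm) above the separated molecules at ωB97M-V/def2-TZVP//B3LYP-D3(BJ)/def2-SVP in the gas phase that comes to 26.0 kcal/mol. Changing the standard state instead yields a barrier in free energy (harmonic, 1 M) above the separated molecules at ωB97M-V/def2-TZVP//B3LYP-D3(BJ)/def2-SVP in the gas phase that comes to 23.1 kcal/mol. Both changes in one go yield a barrier in free energy (low modes after Grimme, 1 M) above the separated molecules at ωB97M-V/def2-TZVP//B3LYP-D3(BJ)/def2-SVP in the gas phase that comes to 24.1 kcal/mol.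

Now the level. On the geometries optimised at B3LYP-D3(BJ)/def2-SVP, the saddle point's and those of the minima on both sides, the barrier in electronic energy above the separated molecules in the gas phase comes to 7.5 kcal/mol at B3LYP-D3(BJ)/def2-SVP, 9.8 kcal/mol at B3LYP-D3(BJ)/def2-TZVP, 8.1 kcal/mol at PBE0-D3(BJ)/def2-SVP, 12.9 kcal/mol at ωB97X-D/6-311+G(d,p) and 13.1 kcal/mol at ωB97M-V/def2-TZVP. Going through them one at a time, set against B3LYP-D3(BJ)/def2-SVP, B3LYP-D3(BJ)/def2-TZVP//B3LYP-D3(BJ)/def2-SVP raises the barrier, counted from the separated molecules, by 2.3 kcal/mol, both in electronic energy in the gas phase. Next, set against B3LYP-D3(BJ)/def2-SVP, PBE0-D3(BJ)/def2-SVP//B3LYP-D3(BJ)/def2-SVP moves the barrier, counted from the separated molecules, by 0.6 kcal/mol, which counts as about the same, both in electronic energy in the gas phase. And last, set against B3LYP-D3(BJ)/def2-SVP, ωB97X-D/6-311+G(d,p)//B3LYP-D3(BJ)/def2-SVP raises the barrier, counted from the separated molecules, by 5.4 kcal/mol, both in electronic energy in the gas phase.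

Where the step leads is the product. The path has a reaction energy in electronic energy between the minima at the two ends of the path at ωB97M-V/def2-TZVP//B3LYP-D3(BJ)/def2-SVP in the gas phase that comes to -90.9 kcal/mol. It also has a reaction energy in electronic energy between the minima at the two ends of the path at B3LYP-D3(BJ)/def2-SVP in the gas phase that comes to -84.7 kcal/mol. The step shows a reaction energy in electronic energy between the separate, relaxed molecules of the two sides at ωB97M-V/def2-TZVP//B3LYP-D3(BJ)/def2-SVP in the gas phase that comes to -96.6 kcal/mol. The blind forecast of -70.0 kcal/mol for the reaction energy in electronic energy between the separate, relaxed molecules of the two sides at ωB97M-V/def2-TZVP//B3LYP-D3(BJ)/def2-SVP in the gas phase lies 26.6 kcal/mol over the calculated value.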